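`O=[C:2]=[CH:8]Br.O=[C:4]=[CH:3]Br`

The bonds to make and break sit among C2, C8, C3 and C4: `O=[C:2]=[CH:8]Br.O=[C:4]=[CH:3]Br>>O=[C:2]1[C@@H:8](Br)[C:4](=O)[C@H:3]1Br`. As drawn, from left to right, this step is a [2+2] cycloaddition of two ketenes to a cyclobutane-1,3-dione.

Note to self: the two reactants are the same compound, bromoketene, `O=C=CBr`, and the labels alone tell the two copies apart. In one copy, `O=[C:2]=[CH:8]Br`, C2 is the central ketene carbon, with a double bond to its oxygen and a double bond to C8. C8 carries the bromine and one hydrogen. In the other copy, `O=[C:4]=[CH:3]Br`, C4 has that central place, double-bonded to its oxygen and to C3, and C3 carries the bromine and one hydrogen. Each molecule therefore brings one carbon bearing oxygen and one carbon bearing bromine.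

Two bonds form, and each runs between the copies. C8-C4 joins the bromine-bearing carbon of one copy to the central carbon of the other, and C2-C3 makes the same kind of link in the opposite sense. Keep the pairing straight: C8 meets C4, C3 meets C2, so each new bond joins a bromine-bearing carbon to a central ketene carbon. Inside the copies, C8-C2 drops to a single bond, and C3-C4 drops to a single bond. Each carbon-oxygen double bond is drawn unchanged.

New in `O=[C:2]1[C@H:3](Br)[C:4](=O)[C@@H:8]1Br` is a four-membered ring of carbons, running C2, C8, C4, C3. C2 and C4 are now ring carbonyl carbons, opposite each other, and C8 and C3 each bear bromine, one hydrogen and two ring carbons, with a configuration drawn at each.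

Gas phase, electronic energies, barriers from the separated molecules; the geometries come from B3LYP-D3(BJ)/def2-SVP. From M06-2X/def2-TZVP to ωB97M-V/def2-TZVP this step's barrier goes from 16.5 kcal/mol to 16.5 kcal/mol: by 0.0 kcal/mol. Of its class 99 steps are computed alike: for them that move has a median of -0.4 kcal/mol, and eight of ten lie between -1.3 kcal/mol and +0.2 kcal/mol: this step lies inside that span. A small median move, -0.4 kcal/mol: on a next step of this class computed alike allow for 0.9 kcal/mol around the barrier at M06-2X/def2-TZVP with the median added: so near the sum came to the barrier at ωB97M-V/def2-TZVP in eight of ten or more of these steps. For this step the sum is 16.1 kcal/mol and the barrier at ωB97M-V/def2-TZVP 16.5 kcal/mol: 0.4 kcal/mol apart, within the allowance.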